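`CC(=O)c1ccc([C:4](=O)[O:2]/[CH:9]=[CH:3]\[C:8](C)=[O:5])cc1`

What happens to this migration from O2 to O5 when the hydrogen on C4 is replaced by a 4-acetylphenyl group?

Let us start with what stays the same, because both reactions share one frame. C4 is a carbonyl carbon bonded to O2, O2 is bonded to C9, C9 is double-bonded to C3, C3 is bonded to C8, and C8 carries a methyl group and is double-bonded to O5. Here is the frame in the 4-acetylphenyl member, with its labels: `CC(=O)c1ccc([C:4](=O)[O:2]/[CH:9]=[CH:3]\[C:8](C)=[O:5])cc1>>CC(=O)c1ccc([C:4](=O)[O:5]/[C:8](C)=[CH:3]\[CH:9]=[O:2])cc1`. Read from left to right, O5-C4 forms and O2-C4 breaks in the same step. The drawing also demands a shift along the frame: C8-C3 rises to a double bond, C9-O2 rises to a double bond, O5-C8 drops to a single bond and C3-C9 drops to a single bond.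

Now for what differs, which is the group on C4. The hydrogen member starts from `C[C:8](=[O:5])/[CH:3]=[CH:9]\[O:2][CH:4]=O`, and the 4-acetylphenyl member starts from `C[C:8](=[O:5])/[CH:3]=[CH:9]\[O:2][C:4](=O)c1ccc(C(C)=O)cc1`. C4 is the atom where O5-C4 forms and O2-C4 breaks, so the change sits directly on a reacting atom. That leaves some questions for us. How high is each barrier? How long are the two bonds at C4 at each transition state? Where does each step end?

Take the barrier, and begin with the ground rules for the energies. What follows is electronic energy at ωB97M-V/def2-TZVP on geometries from B3LYP-D3(BJ)/def2-SVP in the gas phase wherever nothing else is named, with each barrier counted from the reactant at its lowest located minimum. Setting the two members side by side, from the hydrogen member to the 4-acetylphenyl member the barrier in electronic energy above the reactant at its lowest located minimum at ωB97M-V/def2-TZVP//B3LYP-D3(BJ)/def2-SVP in the gas phase goes up by 4.1 kcal/mol, from 15.9 kcal/mol to 20.0 kcal/mol.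

Next come the transition states, and we can take the reacting bonds one at a time. Both end on C4, the atom that carries the change. Start with the forming bond, O5-C4. O5-C4 at the transition state of the 4-acetylphenyl member, 1.75 Å, is longer than that bond at the transition state of the hydrogen member, 1.71 Å. Then turn to the breaking bond, O2-C4. O2-C4 at the transition state of the hydrogen member, 1.70 Å, is shorter than that bond at the transition state of the 4-acetylphenyl member, 1.74 Å.

How do the two bonds compare inside each member? In the hydrogen member's case, O5-C4 at the transition state of the hydrogen member, 1.71 Å, and O2-C4, 1.70 Å, are about the same. For the other member, O5-C4 at the transition state of the 4-acetylphenyl member, 1.75 Å, and O2-C4, 1.74 Å, are about the same.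

One convention matters for the next part: the bond orders are of Wiberg's kind, in the IAO basis, at B3LYP-D3(BJ)/def2-SVP. Where does each saddle point lie on its path? In the calculation, the transition state is central in both members. And how do the members compare in the progress of their bonds? Here the two members are about the same in the mean share of their change in bond order that the two forming and breaking bonds have made and the synchronicity, all at the transition state.

Now we can go to the end of the step and compare the two sides of each reaction. The reaction energy in electronic energy between the separate, relaxed molecules of the two sides at ωB97M-V/def2-TZVP//B3LYP-D3(BJ)/def2-SVP in the gas phase for the hydrogen member, 2.7 kcal/mol, is lower than that for the 4-acetylphenyl member, 5.4 kcal/mol.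

One last pair of barriers can stand beside the pair we began with: the barrier in electronic energy above the reactant at its lowest located minimum at B3LYP-D3(BJ)/def2-SVP in the gas phase for the 4-acetylphenyl member, 18.9 kcal/mol, is higher than that for the hydrogen member, 14.5 kcal/mol.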